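Bonds to make and break, by atom label, all come from `CC(=O)[N-:4][N+:1](C)=[CH2:6].C=CC[CH:2]=[CH2:3]>>C=CC[C@H:2]1[N:4](C(C)=O)[N:1](C)[CH2:6][CH2:3]1`. As drawn, from left to right, this step is a 1,3-dipolar cycloaddition of an azomethine imine to an alkene. Two bonds form: C6-C3 and N4-C2. In the same step C6-N1 drops to a single bond, and C3-C2 drops to a single bond. Now the molecules, for my own reference. The azomethine imine is a three-atom chain, C6, N1, N4. C6 is a methylene end, doubly bonded to N1. N1 carries the formal positive charge and a methyl group. N4 carries the formal negative charge and an acetyl group. The alkene is a five-carbon chain with a terminal double bond at each end. Its reacting double bond runs between C3, a methylene end, and C2, which bears one hydrogen and the allyl group. Note the pairing: methylene end to methylene end, acetyl-bearing nitrogen to allyl-bearing carbon. The product has a new five-membered ring of C2, N4, N1, C6 and C3. N1 and N4 are neutral ring nitrogens, C6 and C3 are ring methylene carbons, and C2 is a stereocentre bearing the allyl group. One level throughout, B3LYP-D3(BJ)/def2-SVP, gas phase, geometries and harmonic frequencies included; in this class two molecules meet at the saddle point; each barrier is taken from the separated molecules. Zero-point energy is what a molecule's vibrations keep at absolute zero; a barrier takes in its change from starting point to saddle point. A correction of +1.5 kcal/mol leads from this step's barrier of 5.4 kcal/mol in electronic energy to 6.9 kcal/mol with zero-point energy. Four in five of 101 counted steps of the class show a correction from +1.2 kcal/mol to +1.7 kcal/mol, median +1.5 kcal/mol; this step's correction lies inside that range. For a further step of the class: its electronic barrier plus 1.5 kcal/mol, margin 0.3 kcal/mol: enough in at least four of five counted steps. 5.4 kcal/mol plus 1.5 kcal/mol makes 6.9 kcal/mol; computed: 6.9 kcal/mol; the gap, 0.0 kcal/mol, lies inside the margin.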